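In `C[C:4]([C-:2](C#N)[N+:7](c1cc(F)cc(F)c1)=[CH2:5])=[O:1]`, C2 carries the formal negative charge and bears three groups: a cyano group, the acetyl group whose carbonyl is C4 and O1, and N7. N7 carries the formal positive charge. Besides C2 it holds a difluorophenyl ring and the methylene end C5, joined to it by a double bond. O1 and C5 thus stand at the two ends of a chain of five atoms: O1, C4, C2, N7 and C5.

The reaction as drawn is `C[C:4]([C-:2](C#N)[N+:7](c1cc(F)cc(F)c1)=[CH2:5])=[O:1]>>C[C:4]1=[C:2](C#N)[N:7](c2cc(F)cc(F)c2)[CH2:5][O:1]1`. The step drawn here, read from left to right, is a ring closure of an acyl azomethine ylide to a 4-oxazoline. C5-O1 is the new bond. In the drawing, N7-C5 and C4-O1 each drop to a single bond, and C2-C4 rises to a double bond. The product holds a five-membered ring, and the formal charges of the reactant are gone.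

How high is the barrier to this closure? And once the saddle point is in hand, which numbers can claim the name of barrier, and from which zero is each counted?

A convention comes first: energies are given in electronic energy at ωB97M-V/def2-TZVP//B3LYP-D3(BJ)/def2-SVP in the gas phase and a barrier is counted from the reactant at its lowest located minimum, unless something else is named. On that footing, the calculation gives a 4.2 kcal/mol barrier at ωB97M-V/def2-TZVP//B3LYP-D3(BJ)/def2-SVP in the gas phase, in electronic energy, above the reactant at its lowest located minimum.

The kinds of energy can now be taken in turn, all for the same saddle point. The next one brings a 4.5 kcal/mol barrier at ωB97M-V/def2-TZVP//B3LYP-D3(BJ)/def2-SVP in the gas phase, in electronic energy with zero-point energy, above the reactant at its lowest located minimum. Then comes a 3.9 kcal/mol barrier at ωB97M-V/def2-TZVP//B3LYP-D3(BJ)/def2-SVP in the gas phase, in enthalpy, above the reactant at its lowest located minimum. The step after that leads to a 5.7 kcal/mol barrier at ωB97M-V/def2-TZVP//B3LYP-D3(BJ)/def2-SVP in the gas phase, in free energy (harmonic, 1 atm), above the reactant at its lowest located minimum.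

The treatment of low modes after Grimme gives each vibration an entropy between that of a harmonic oscillator and that of a free rotor, closer to the rotor the softer the vibration, while zero-point energy and enthalpy stay harmonic. With this treatment, the computed value is a 5.2 kcal/mol barrier at ωB97M-V/def2-TZVP//B3LYP-D3(BJ)/def2-SVP in the gas phase, in free energy (low modes after Grimme, 1 atm), above the reactant at its lowest located minimum.

The standard state remains. For the harmonic treatment, the step shows a 5.7 kcal/mol barrier at ωB97M-V/def2-TZVP//B3LYP-D3(BJ)/def2-SVP in the gas phase, in free energy (harmonic, 1 M), above the reactant at its lowest located minimum. For the treatment of low modes, it shows a 5.2 kcal/mol barrier at ωB97M-V/def2-TZVP//B3LYP-D3(BJ)/def2-SVP in the gas phase, in free energy (low modes after Grimme, 1 M), above the reactant at its lowest located minimum.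

Where does the count begin? The path has a minimum at its reactant end, and this is a starting point of its own. Counted from there, the step has a 4.2 kcal/mol barrier at ωB97M-V/def2-TZVP//B3LYP-D3(BJ)/def2-SVP in the gas phase, in electronic energy, above the minimum at the reactant end of the path.

Where does the step lead? The closure has a -14.7 kcal/mol reaction energy at ωB97M-V/def2-TZVP//B3LYP-D3(BJ)/def2-SVP in the gas phase, in electronic energy, between the minima at the two ends of the path. It also has a -10.8 kcal/mol reaction energy at B3LYP-D3(BJ)/def2-SVP in the gas phase, in electronic energy, between the minima at the two ends of the path.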